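The bonds to be made and broken are named by the labels on the reacting atoms of `C/[N:8]=[N+:7](\C)[N-:1]C(=O)C(F)(F)F.C1CC1[CH:5]=[CH2:2]>>C[N:8]1[N:7](C)[N:1](C(=O)C(F)(F)F)[CH2:2][C@@H:5]1C1CC1`. The step drawn here, read from left to right, is a 1,3-dipolar cycloaddition of an azimine to an alkene. Two bonds form, N8-C5 and N1-C2, and no bond of either reactant breaks as drawn. N8-N7 drops to a single bond, and C5-C2 drops to a single bond. The azimine `C/[N:8]=[N+:7](\C)[N-:1]C(=O)C(F)(F)F` holds an open chain of three nitrogen atoms. Its end atom N8 carries a methyl group and a double bond to N7. The middle atom N7 carries the second methyl group and the formal positive charge. The other end atom, N1, carries the formal negative charge and a trifluoroacetyl group, attached through the carbonyl carbon. The alkene `C1CC1[CH:5]=[CH2:2]` has two unlike ends: C2 is a terminal methylene carbon with two hydrogens, and C5 carries one hydrogen and a cyclopropyl group. The product `C[N:8]1[N:7](C)[N:1](C(=O)C(F)(F)F)[CH2:2][C@@H:5]1C1CC1` is a neutral five-membered ring built from N8, N7, N1, C2 and C5, with neither of the formal charges of the azimine left in the drawing. In that ring C5 is drawn as a stereocentre with a defined configuration, bearing its hydrogen and the cyclopropyl group. At the saddle point the reacting atoms form a ring of five atoms, in the exo arrangement. Barriers are told in electronic energy, at B3LYP-D3(BJ)/def2-SVP; every structure stays as optimised in the gas phase; a solvent model changes the energy alone; the zero of every barrier is the separated molecules. In the gas phase this step's barrier is 2.4 kcal/mol; in a conductor-like polarizable continuum model of toluene it is 5.1 kcal/mol, and the shift is +2.7 kcal/mol. With 203 steps of this class counted, eight of ten shifts lie from +1.0 kcal/mol to +3.5 kcal/mol, around a median of +2.3 kcal/mol; this step, itself counted, lies within that span. As for a further step of this class, the estimate of the barrier in the conductor-like model of toluene is the value in the gas phase plus 2.3 kcal/mol; the margin that goes with the estimate is 1.3 kcal/mol (so far does the span reach from its median); what the margin covers is the shift's spread among the counted steps, not a model's error; more than half of the median shift is margin here (1.3 kcal/mol of 2.3 kcal/mol): the direction carries to a further step, the size much less so. This step's barrier by the rule is 2.4 kcal/mol plus 2.3 kcal/mol, which is 4.7 kcal/mol, and the calculation in the conductor-like model of toluene has 5.1 kcal/mol, and that leaves 0.4 kcal/mol, inside the margin; the barrier in the gas phase, left as it is, lies 2.7 kcal/mol from the value computed in the conductor-like model of toluene. On the same geometries the more reliable ωB97M-V/def2-TZVP gives this step a gas-phase barrier of 10.1 kcal/mol.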